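`C[C@:1]1(c2ccncc2)[CH2:6][O:5][C:9]1=O>>C[C:1](c1ccncc1)=[C:9]=O.[CH2:6]=[O:5]`

`COC(OC)[C@@:1]1(C)[CH2:6][O:5][C:9]1=O>>COC(OC)[C:1](C)=[C:9]=O.[CH2:6]=[O:5]`

The two reactions drawn here belong to one class: read from left to right, each is a [2+2] cycloreversion of a beta-lactone to a ketene and a carbonyl compound.

What stays the same in the 4-pyridyl member and the dimethoxymethyl member is the core: a four-membered lactone ring made of C1, C6, O5 and C9, with a methyl group on C1. C6 is a ring methylene, O5 is the ring oxygen, and C9 is the carbonyl carbon, bonded to C1 and O5 and carrying its own oxygen outside the ring. In both reactions two ring bonds break, C1-C6 and O5-C9, and no new link between atoms is made. The other two ring bonds stay in place, and each rises to a double bond: C1-C9 and C6-O5. The ring comes apart into two molecules. C6 and O5 leave as formaldehyde, and C1 and C9 end up in the ketene. The one group that changes is the second substituent on C1. The 4-pyridyl member has a pyridine ring there, joined through the ring carbon opposite its nitrogen. The dimethoxymethyl member has a carbon bearing one hydrogen and two methoxy groups. This group sits directly on C1, an atom of the breaking C1-C6 bond, and it stays on C1 in the ketene.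

The energies at both levels rest on the geometries optimised at B3LYP-D3(BJ)/def2-SVP; either member's barrier starts from the reactant at its lowest located minimum; all barriers here are electronic energies in the gas phase; gaps of 1.0 kcal/mol or less are left uncalled.

The 4-pyridyl member comes to a barrier of 57.6 kcal/mol at B3LYP/def2-SVP, the dimethoxymethyl member to one of 60.2 kcal/mol; between the two lies a gap of 2.6 kcal/mol, the 4-pyridyl member being the lower.

At B3LYP-D3(BJ)/def2-SVP the barrier is 57.0 kcal/mol for the 4-pyridyl member and 59.3 kcal/mol for the dimethoxymethyl member; between the two lies a gap of 2.3 kcal/mol, the 4-pyridyl member being the lower.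

Set against B3LYP/def2-SVP, B3LYP-D3(BJ)/def2-SVP moves the 4-pyridyl member's barrier by -0.6 kcal/mol and the dimethoxymethyl member's by -0.9 kcal/mol; the gap between the two, counted as the dimethoxymethyl member's barrier less the 4-pyridyl member's, changes from +2.6 kcal/mol to +2.3 kcal/mol, by 0.3 kcal/mol.

Over 88 counted pairs, made of 98 reactions of this class, the same change of level moves a barrier by 0.6 kcal/mol in the median and a pair's gap by 0.1 kcal/mol, sizes without sign; eight of ten gaps move by 0.4 kcal/mol or less; taken over the 66 pairs whose gap is called at B3LYP/def2-SVP: the same order at B3LYP-D3(BJ)/def2-SVP in 65, the other order in none, too close to call in 1; this pair is one of those counted.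

With a further pair of the class in view, what the gap is at B3LYP/def2-SVP serves as the estimate at B3LYP-D3(BJ)/def2-SVP, and eight of ten stay within 0.4 kcal/mol of that; a single barrier is another matter: its median move, 0.6 kcal/mol, is at least twice the gap's, 0.1 kcal/mol; the 0.4 kcal/mol comes from the spread of the gaps' moves and says nothing of the error of either level.

Here the gap moves by 0.3 kcal/mol, which is within the allowance of 0.4 kcal/mol; the 4-pyridyl member has the lower barrier at B3LYP/def2-SVP and at B3LYP-D3(BJ)/def2-SVP alike: the order holds.

How often such an estimate holds was counted on some computed cases of the class; for further cases it may hold less often.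

The barriers are better taken from ωB97M-V/def2-TZVP, which on the same geometries gives 64.2 kcal/mol for the 4-pyridyl member and 63.5 kcal/mol for the dimethoxymethyl member. By those values the two barriers are too close to rank.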